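What could the forecaster see, and what was hidden from it? It saw the two reactants, `C[C:3](=N)[CH3:2]` and `CC(O)[NH2:6]`, the two products, `[H]/N=[C:3](\C)[NH:6]C(C)O` and `[CH4:2]`, and the list of bonds that change. It saw no length, no bond order and no energy of the calculation.

What do the drawn structures say by themselves? N6-C3 forms and H6-C2 forms. N6-H6 breaks and C2-C3 breaks. The four reacting atoms C3, C2, H6 and N6 make up a ring of four atoms at the saddle point, and the methyl carbon C2 is found in the product as methane.

How did the forecast arrive at its barrier? The forecaster reasoned that a methyl carbon could not carry negative charge by itself, so that the hydrogen would have to arrive in the same motion. It thought that the nitrogen lone pair and the two breaking bonds would have to bend into a tight four-membered arrangement. The forecaster expected the imine nitrogen on C3 to help somewhat by taking up electron density. From these reasons it expected a very high barrier.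

What did it think of the geometry? The forecaster pictured the hydrogen roughly between its two partners, with the new bond to C2 expected to be stretched. It reasoned that the new bond from nitrogen to C3 would be long, since heavy atoms should respond more slowly than a light one. The forecaster judged that the saddle point would look central between the two sides.

What has to be known before any of this can be checked? The four distances come to mind at once. The saddle point shows H6-C2 at 1.72 Å and N6-C3 at 1.54 Å and N6-H6 at 1.11 Å and C2-C3 at 2.32 Å at the transition state.

Distances alone do not tell what share of its change a bond has made. For that a definition is needed: the charges are IAO charges and the bond orders are of Wiberg's kind, in the IAO basis, at B3LYP-D3(BJ)/def2-SVP on the data set's geometries. On the two forming bonds, the bond order of N6-C3 at the transition state, 0.86, is larger than that of H6-C2, 0.20. On the two breaking bonds, the bond order of N6-H6 at the transition state, 0.63, is larger than that of C2-C3, 0.30. As shares of the change, N6-C3 has made 71% of its change in bond order at the transition state, and H6-C2 has made 20% of its change in bond order. For the breaking pair, C2-C3 has made 70% of its change in bond order, and N6-H6 has made 32% of its change in bond order. Over the whole set, the four forming and breaking bonds have made 48% of their change in bond order on average.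

Where does the charge sit in the four-membered ring? The calculation gives C2 with a charge of -0.75 e and H6 with a charge of 0.29 e.

How high is the saddle point? A convention must come before the answer: energies are given in electronic energy at B3LYP-D3/TZVP in the gas phase, unless something else is named, and a barrier is counted from the separate reactants, each as the data set optimised it on its own. Bond orders and charges are ours, at B3LYP-D3(BJ)/def2-SVP on the geometries of the RGD1 data set; the energies are that set's own, at B3LYP-D3/TZVP; the set assigned the saddle point to this reaction with a trained classifier, and it reports no path followed from it at a DFT level. The calculation gives a barrier in electronic energy at B3LYP-D3/TZVP in the gas phase (above the separate reactants, each as the data set optimised it on its own) that comes to 72.4 kcal/mol. Between the two sides it gives a -10.9 kcal/mol reaction energy in electronic energy at B3LYP-D3/TZVP in the gas phase (between the molecules of the two sides, each as the data set optimised it on its own). For the way back it gives an 83.3 kcal/mol reverse barrier in electronic energy at B3LYP-D3/TZVP in the gas phase (above the separate products, each as the data set optimised it on its own).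

Now the items one by one. On the barrier: the blind forecast of 62.0 kcal/mol for the barrier in electronic energy at B3LYP-D3/TZVP in the gas phase (above the separate reactants, each as the data set optimised it on its own) was 10.4 kcal/mol too low. On the new bond to hydrogen: the blind forecast of 1.48 Å for H6-C2 at the transition state was 0.24 Å too short. On the new bond to nitrogen: the forecast of 1.85 Å for N6-C3 was 0.31 Å too long. On the look of the saddle point: the blind forecast that the transition state would be central holds: this is a central transition state.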